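Start with what sits on the reacting atoms in `c1ccc([N+:7](=[CH2:5])[O-:8])cc1.FC(F)(F)OC[C:3]#[CH:4]>>FC(F)(F)OC[C:3]1=[CH:4][O:8][N:7](c2ccccc2)[CH2:5]1`. N7 carries a phenyl ring and O8, and C5 is a methylene end. C3 carries a methylene with a trifluoromethoxy group on it, and C4 is the alkyne end with its one hydrogen.

The step drawn here, read from left to right, is a 1,3-dipolar cycloaddition of a nitrone to an alkyne.

C5-C3 forms and O8-C4 forms, so a ring of five atoms closes: C3, C4, O8, N7 and C5. C5-N7 drops to a single bond, and C3-C4 stays in the ring as a double bond.

The forecaster reasoned that the phenyl group on N7 would steady the nitrone by conjugation and so raise the barrier somewhat. It judged that the pull of the trifluoromethoxy group would help the attack of C5 on C3 only slightly. The forecaster expected the swap of an alkyne pi bond for two sigma bonds to release energy; it reasoned that the lost conjugation of the nitrone and the closed ring would give some of that back.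

Now the height of the climb needs a number. Unless something else is named, barriers are counted from the separated molecules and given in electronic energy, in the gas phase, at ωB97M-V/def2-TZVP//B3LYP-D3(BJ)/def2-SVP. For this step the calculation gives an 8.8 kcal/mol barrier at ωB97M-V/def2-TZVP//B3LYP-D3(BJ)/def2-SVP in the gas phase, in electronic energy, above the separated molecules. The blind forecast of 14.0 kcal/mol for the barrier in electronic energy above the separated molecules at ωB97M-V/def2-TZVP//B3LYP-D3(BJ)/def2-SVP in the gas phase lies 5.2 kcal/mol over the calculated value.

The same geometries can go through other methods. With the saddle point and the minima on both sides kept as optimised at B3LYP-D3(BJ)/def2-SVP, the barrier in electronic energy above the separated molecules in the gas phase comes to 3.7 kcal/mol at B3LYP-D3(BJ)/def2-SVP, 6.1 kcal/mol at M06-2X/6-31G(d), 9.8 kcal/mol at M06-2X/def2-TZVP, 10.6 kcal/mol at ωB97X-D/def2-TZVP and 8.8 kcal/mol at ωB97M-V/def2-TZVP. Three shifts against the geometry's own method can be read one at a time. First, in electronic energy in the gas phase, the change from B3LYP-D3(BJ)/def2-SVP to M06-2X/6-31G(d)//B3LYP-D3(BJ)/def2-SVP raises the barrier, counted from the separated molecules, by 2.4 kcal/mol. Next, in electronic energy in the gas phase, the change from B3LYP-D3(BJ)/def2-SVP to M06-2X/def2-TZVP//B3LYP-D3(BJ)/def2-SVP raises the barrier, counted from the separated molecules, by 6.1 kcal/mol. Last, in electronic energy in the gas phase, the change from B3LYP-D3(BJ)/def2-SVP to ωB97X-D/def2-TZVP//B3LYP-D3(BJ)/def2-SVP raises the barrier, counted from the separated molecules, by 6.9 kcal/mol.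

Where does the step lead? The path ends at a -47.8 kcal/mol reaction energy at ωB97M-V/def2-TZVP//B3LYP-D3(BJ)/def2-SVP in the gas phase, in electronic energy, between the minima at the two ends of the path. Beside it stands a -47.5 kcal/mol reaction energy at B3LYP-D3(BJ)/def2-SVP in the gas phase, in electronic energy, between the minima at the two ends of the path. The other count comes to a -56.3 kcal/mol reaction energy at ωB97M-V/def2-TZVP//B3LYP-D3(BJ)/def2-SVP in the gas phase, in electronic energy, between the separate, relaxed molecules of the two sides. The blind forecast of -38.0 kcal/mol for the reaction energy in electronic energy between the separate, relaxed molecules of the two sides at ωB97M-V/def2-TZVP//B3LYP-D3(BJ)/def2-SVP in the gas phase lies 18.3 kcal/mol over the calculated value.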